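`CC(=O)/[CH:8]=[N+:2](/C)[O-:9].CCC[CH:3]=[CH2:6]>>CCC[C@H:3]1[O:9][N:2](C)[C@H:8](C(C)=O)[CH2:6]1`

`CC(=O)/[CH:8]=[N+:2](/C)[O-:9].CC(=O)N[CH:3]=[CH2:6]>>CC(=O)N[C@@H:3]1[O:9][N:2](C)[C@@H:8](C(C)=O)[CH2:6]1`

Each of the two reactions drawn here, read from left to right, is a 1,3-dipolar cycloaddition of a nitrone to an alkene.

The nitrone is the same in the propyl member and in the acetamido member. Its C8 carries a hydrogen and an acetyl group and is double-bonded to N2; N2 carries a methyl group and a formal plus charge, and O9 on N2 carries the formal minus charge. The alkene partner in each is a terminal one, with a methylene end at C6 and a substituted end at C3. The bond changes are shared as well. Two new bonds form: C8-C6 and O9-C3. C8-N2 drops to a single bond, C6-C3 drops to a single bond, and the drawn product carries no formal charges. The one change between the members sits on C3, an atom that gains a bond: the propyl member has a straight three-carbon chain there, and the acetamido member has an amide nitrogen there, bearing a hydrogen and an acetyl group. Each product is a saturated five-membered ring of C3, O9, N2, C8 and C6. In it N2 keeps its methyl group, C8 keeps its acetyl group, and C3 keeps the group of its member, propyl in one product and acetamido in the other.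

At 1.0 kcal/mol or less a gap counts as too close to call; for either member a barrier is the height above the separated molecules; the numbers compared are electronic energies at B3LYP-D3(BJ)/def2-SVP; each structure is the one optimised in the gas phase, with the solvent model added by a single-point calculation. The members are compared by their endo transition states, and the exo ones are left out. In the gas phase the calculation gives 9.1 kcal/mol for the propyl member and 7.9 kcal/mol for the acetamido member; between the two lies a gap of 1.2 kcal/mol, the acetamido member being the lower. In a conductor-like polarizable continuum model of toluene one finds a barrier of 10.3 kcal/mol for the propyl member and of 10.1 kcal/mol for the acetamido member; at 0.2 kcal/mol apart the two are too close to call. The barriers move by +1.2 kcal/mol for the propyl member and by +2.2 kcal/mol for the acetamido member between the gas phase and the conductor-like model of toluene; taken as the acetamido member's barrier less the propyl member's, the gap is -1.2 kcal/mol in the gas phase and -0.2 kcal/mol in the conductor-like model of toluene, a move of 1.0 kcal/mol. Taking the counted pairs of the class together, 348 pairs of 443 reactions, the same change of medium moves a barrier by 1.7 kcal/mol in the median and a pair's gap by 0.3 kcal/mol, sizes without sign; eight of ten gaps move by 0.5 kcal/mol or less; of the 252 pairs with a called gap in the gas phase the order is the same in the conductor-like model of toluene for 236, the other way round for none and too close to call for 16; this pair is one of those counted. With a further pair of the class in view, what the gap is in the gas phase serves as the estimate in the conductor-like model of toluene, and eight of ten stay within 0.5 kcal/mol of that; a barrier by itself moves by 1.7 kcal/mol in the median, at least twice as far as a gap (0.3 kcal/mol); these numbers leave aside how near the continuum model comes to the truth. The gap of this pair moves by 1.0 kcal/mol, which lies beyond the 0.5 kcal/mol that covers eight cases of ten; the pair's order, called in the gas phase, comes too close to call in the conductor-like model of toluene.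

How often such an estimate holds was counted on some computed cases of the class; for further cases it may hold less often.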